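The groups around the reacting atoms can be read directly from the drawing of this case: `C[Si](C)(C)[N:2]=[N+:9]=[N-:5].C/[CH:1]=[CH:6]\C=O>>C[Si](C)(C)[N:2]1[N:9]=[N:5][C@@H:1](C)[C@H:6]1C=O`. In the azide `C[Si](C)(C)[N:2]=[N+:9]=[N-:5]`, N2 carries the trimethylsilyl group, N9 stands in the middle of the chain of three nitrogen atoms and bears the formal positive charge, and N5 is the terminal nitrogen with the formal negative charge. The partner `C/[CH:1]=[CH:6]\C=O` has a carbon-carbon double bond between C1 and C6: C1 carries a methyl group and one hydrogen, and C6 carries a formyl group and one hydrogen.

As drawn, from left to right, this step is a 1,3-dipolar cycloaddition of an azide to an alkene.

The right-hand side of the drawing fixes which ends meet. The product holds a five-membered ring of three nitrogen atoms and two carbon atoms. N2, with its trimethylsilyl group, is joined to C6, with its formyl group; N5 is joined to C1, with its methyl group. Two bonds form, N2-C6 and N5-C1. C6-C1 drops to a single bond, and N2-N9 drops to a single bond too. The trimethylsilyl, methyl and formyl groups all stay on the atoms that carry them on the left, and the carbon-oxygen double bond of the formyl group is drawn alike on both sides. C1 and C6 each carry a defined configuration in the product as drawn.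

What the drawing leaves open is the height of the path and the place of its transition state. In the calculation, the path runs in one stage. Unless something else is named, barriers are counted from the complex of the two partners and given in electronic energy, in the gas phase, at B3LYP-D3(BJ)/def2-SVP. Charges are IAO charges and bond orders are Wiberg bond orders in the IAO basis.

The atoms to watch along the path are N2 and C6 on one side of the forming ring, and N5 and C1 on the other. 2% into the stretch of the path in which the bonds change, the electronic energy at B3LYP-D3(BJ)/def2-SVP in the gas phase stands at 11.0 kcal/mol above the complex of the two partners; N2-C6 is 2.52 Å long (bond order 0.05), N5-C1 is 2.54 Å long (0.06).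

Where does the transition state lie? The transition state is reached at 50% of the stretch of the path in which the bonds change. How high does it stand? The calculation gives a 24.5 kcal/mol barrier at B3LYP-D3(BJ)/def2-SVP in the gas phase, in electronic energy, above the complex of the two partners, alongside a 27.8 kcal/mol barrier at ωB97M-V/def2-TZVP//B3LYP-D3(BJ)/def2-SVP in the gas phase, in electronic energy, above the complex of the two partners. How far have the two forming bonds come at that saddle point? Early or late is judged here by the bond orders: on average the two forming bonds have come 42% of their way at the transition state (early under 40%, late over 60%), which makes it central; the place on the way, in per cent of the stretch, is a second measure.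

The detail at that point lies in the two labelled contacts, N2-C6 and N5-C1. 50% into the stretch of the path in which the bonds change, the electronic energy at B3LYP-D3(BJ)/def2-SVP in the gas phase stands at 24.5 kcal/mol above the complex of the two partners; N2-C6 is 2.11 Å long (bond order 0.35), N5-C1 is 1.99 Å long (0.47). The path goes on beyond the point at 50% of that stretch: the energy there is still 32.0 kcal/mol above the minimum at the product end of the path. The step as drawn has a reaction energy of -7.5 kcal/mol at B3LYP-D3(BJ)/def2-SVP in the gas phase, in electronic energy, between the minima at the two ends of the path.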